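`CC(=O)c1ccc([C@H:5]2[CH:8]=[C:6](C(F)(F)F)[O:4]2)cc1`

O4-C5 is the one bond that has to break in `CC(=O)c1ccc([C@H:5]2[CH:8]=[C:6](C(F)(F)F)[O:4]2)cc1>>CC(=O)c1ccc(/[CH:5]=[CH:8]/[C:6](C(F)(F)F)=[O:4])cc1`, and no bond forms between atoms that were apart. The reactant holds a four-membered ring containing one oxygen atom. The step drawn here, read from left to right, is a four-electron ring opening of a 2H-oxete. As drawn, O4-C6 rises to a double bond, C8-C5 rises to a double bond, and C6-C8 drops to a single bond. The product is an open-chain ketone with a carbon-carbon double bond next to its carbonyl group. The substituents are these: C5 carries a hydrogen and a phenyl ring with an acetyl group in the para position, C6 carries the trifluoromethyl group, and C8 carries a hydrogen.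

How far has O4-C5 stretched at the saddle point? How far have the three bonds that change order moved by then? Does charge collect on O4 or on C5 as the bond breaks? How high is the climb, and where does the step end?

By bond order is meant the Wiberg bond order in the IAO basis, by charge the IAO charge, at B3LYP-D3(BJ)/def2-SVP. Along the path, the calculation runs from O4-C5 measuring 1.48 Å at the reactant end of the path to O4-C5 measuring 1.99 Å at the transition state. This saddle point has a single imaginary frequency of 538i cm-1. In bond order, the same structure shows a bond order of 0.48 for O4-C5 at the transition state, and O4-C5 has made 50% of its change in bond order. What of O4-C6, C8-C5 and C6-C8? Their values there are a bond order of 1.32 for O4-C6, a bond order of 1.16 for C8-C5 and a bond order of 1.54 for C6-C8. This is a central transition state, and the path has a single stage.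

The charge question concerns both ends of the breaking bond. At the oxygen end the comparison sets a charge of -0.37 e on O4 at the reactant end of the path beside a charge of -0.43 e on O4 at the transition state. At the carbon end it sets a charge of 0.11 e on C5 at the reactant end of the path beside a charge of 0.09 e on C5 at the transition state.

Now the energetics of the climb. What follows is free energy (harmonic, 1 M) at ωB97M-V/def2-TZVP on geometries from B3LYP-D3(BJ)/def2-SVP in the gas phase wherever nothing else is named, with each barrier counted from the reactant at its lowest located minimum. On the geometries optimised at B3LYP-D3(BJ)/def2-SVP, the saddle point's and those of the minima on both sides, the barrier in free energy (harmonic, 1 M) above the reactant at its lowest located minimum in the gas phase comes to 15.2 kcal/mol at B3LYP-D3(BJ)/def2-SVP, 12.9 kcal/mol at B3LYP-D3(BJ)/def2-TZVP, 21.4 kcal/mol at M06-2X/6-311+G(d,p), 22.8 kcal/mol at M06-2X/6-31G(d) and 19.4 kcal/mol at ωB97M-V/def2-TZVP. The surrounding medium enters as well. Going from the gas phase to the SMD (solvation model based on density) continuum model of acetonitrile at B3LYP-D3(BJ)/def2-SVP, in electronic energy, lowers the barrier, counted from the reactant at its lowest located minimum, by 2.1 kcal/mol. Going from the gas phase to the SMD (solvation model based on density) continuum model of toluene at B3LYP-D3(BJ)/def2-SVP, in electronic energy, lowers the barrier, counted from the reactant at its lowest located minimum, by 1.1 kcal/mol. The step ends at a reaction energy of -28.1 kcal/mol in free energy (harmonic, 1 M) between the separate, relaxed molecules of the two sides at ωB97M-V/def2-TZVP//B3LYP-D3(BJ)/def2-SVP in the gas phase.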